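On seeing the structures, the forecaster thought of a four-centre fragmentation. The reactant is `[H]/N=C(/C)C(C)(C)CO`, and the labelled reaction is `[H]/N=[C:3](/C)[C:8](C)(C)[CH2:6][OH:2]>>C[C:8](C)=[CH2:6].[H]/N=[C:3](/C)[OH:2]`. The drawn structures show what has to change. C3-O2 forms. C8-C3 breaks. C6-O2 breaks as well. The products are the alkene `[CH2:6]=[C:8](C)C` and the hydroxy imine `[H]/N=[C:3](/C)[OH:2]`. The four reacting atoms, C3, C8, C6 and O2, make up a ring of four atoms at the transition state.

The forecaster reasoned that a transfer through so small a ring would suffer from poor orbital overlap, so that the barrier should be high. It reasoned further that the two methyl groups on C8 would stabilise the developing alkene. The forecaster thought that C3 would be electrophilic enough to accept the incoming oxygen, and that the nitrogen could help to absorb charge. These features were expected to soften the barrier only in part.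

On the geometry, the forecaster argued that O2 would have a long distance to cover to reach C3, so that C6-O2 should be considerably stretched at the transition state. The forecaster assumed that the new bond to oxygen would have to be substantially formed before C8-C3 could let go, so that C8-C3 should be stretched to a greater length than C6-O2. The forecaster judged that the bond changes would be roughly evenly advanced, so that the transition state should be central.

Now the geometry of the saddle point. The calculation gives C3-O2 at 1.68 Å and C8-C3 at 1.89 Å and C6-O2 at 1.92 Å at the transition state. For what follows on the bonds, bond orders are Wiberg bond orders in the IAO basis and charges are IAO charges, at B3LYP-D3(BJ)/def2-SVP on the data set's geometries. At the saddle point the calculation gives a bond order of 0.58 for C3-O2 at the transition state, a bond order of 0.53 for C8-C3 and a bond order of 0.43 for C6-O2. The fourth bond of the ring has, by the calculation, a bond order of 1.26 for C8-C6. On the two breaking bonds: the bond order of C6-O2 at the transition state, 0.43, is smaller than that of C8-C3, 0.53. On the two bonds to oxygen: at the transition state, C6-O2 and C3-O2 are about equally far along. As shares of the whole change, C3-O2 has made 56% of its change in bond order at the transition state, C8-C3 has made 44% of its change in bond order, and C6-O2 has made 56% of its change in bond order. Over the ring, on average the three forming and breaking bonds stand at 52% of their change in bond order. The charges that the calculation gives are 0.31 e on C3 and -0.54 e on O2.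

The next question is how high the saddle point stands. As a convention, energies are given in electronic energy at B3LYP-D3/TZVP in the gas phase, unless something else is named, and a barrier is counted from the reactant as the data set optimised it on its own. The energies are the RGD1 data set's own, at B3LYP-D3/TZVP; the set assigned the saddle point to this reaction with a trained classifier and reports no path followed from it at a DFT level; bond orders and charges are ours, at B3LYP-D3(BJ)/def2-SVP on the data set's geometries. For the forward direction the calculation gives a barrier in electronic energy at B3LYP-D3/TZVP in the gas phase (above the reactant as the data set optimised it on its own) that comes to 71.4 kcal/mol. Between the two sides it gives a reaction energy of 2.0 kcal/mol in electronic energy at B3LYP-D3/TZVP in the gas phase (between the molecules of the two sides, each as the data set optimised it on its own). For the back reaction it gives a reverse barrier of 69.5 kcal/mol in electronic energy at B3LYP-D3/TZVP in the gas phase (above the separate products, each as the data set optimised it on its own).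

The verdicts can now be taken item by item. On the barrier: the blind forecast of 60.0 kcal/mol for the barrier in electronic energy at B3LYP-D3/TZVP in the gas phase (above the reactant as the data set optimised it on its own) was 11.4 kcal/mol too low. On the carbon-carbon bond: the blind forecast of 2.10 Å for C8-C3 at the transition state was 0.21 Å too long. On the carbon-oxygen bond that breaks: the forecast of 1.95 Å for C6-O2 was 0.03 Å too long, which counts as a hit. On the position of the saddle point: the blind forecast that the transition state would be central holds: the saddle point is central.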